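The first partner, `[CH2:2]=[CH:6][C:7](=[O:5])C(C)C`, is a chain of four reacting atoms: the terminal methylene carbon C2, its neighbour C6, the carbonyl carbon C7 and the carbonyl oxygen O5. An isopropyl group sits on C7, while C2 carries only hydrogens. The second partner, `[CH:8]1=[CH:3]C1`, is a ring of three carbons whose double bond joins C3 and C8; the remaining ring member is a methylene group bonded to each of them. In the product `CC(C)[C:7]1=[CH:6][CH2:2][C@H:3]2C[C@H:8]2[O:5]1` the ends of the chain are tied to these carbons. C2-C3 forms and O5-C8 forms. C6-C7 rises to a double bond, and each of C2-C6, C7-O5 and C3-C8 drops to a single bond. The small ring stays intact and ends up fused to the new oxygen-containing ring. At the transition state the reacting atoms form a ring of six atoms, and the arrangement treated is the exo one.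

What would one expect from the drawings alone? The forecaster reasoned that two bonds closing in a single cycloaddition event should leave no room for an intermediate, so the passage should run in one stage. The forecaster thought that the two new bonds would differ in character. It reasoned that the carbon-carbon bond would be the more covalent one and should develop ahead, with the carbon-oxygen bond expected to trail. The forecaster argued that the double bond of the small ring should be a reactive partner, so the barrier was expected to be that of a ready cycloaddition. The forecaster judged that the saddle point would be central, since it pictured the carbon-carbon bond as already developed there while the other would still be behind.

Two conventions are needed for following the path. On energies, barriers are counted from the complex of the two partners; unless something else is named they are given in electronic energy, in the gas phase, at B3LYP-D3(BJ)/def2-SVP. On the electronic descriptors, the bond orders are of Wiberg's kind, in the IAO basis and the charges are IAO charges.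

The place to start is the reactant end of the path, with attention on the two gaps that are to close: at 4% of the stretch of the path in which the bonds change the electronic energy at B3LYP-D3(BJ)/def2-SVP in the gas phase is 6.9 kcal/mol above the complex of the two partners, with C2-C3 at 2.60 Å (bond order 0.07), O5-C8 at 2.51 Å (0.05). The next thing to look for is the top of the profile. In the calculation, the transition state comes at 37% of the stretch of the path in which the bonds change. On that location, the blind forecast that the transition state would be central does not hold: judged by how far the bond changes have come, the transition state is early. The climb itself comes out as a barrier in electronic energy above the complex of the two partners at B3LYP-D3(BJ)/def2-SVP in the gas phase that comes to 13.3 kcal/mol. A single-point refinement on the same geometry yields a barrier in electronic energy above the complex of the two partners at ωB97M-V/def2-TZVP//B3LYP-D3(BJ)/def2-SVP in the gas phase that comes to 18.7 kcal/mol. As to the height, the blind forecast of 15.0 kcal/mol for the barrier in electronic energy above the complex of the two partners at B3LYP-D3(BJ)/def2-SVP in the gas phase lies 1.7 kcal/mol over the calculated value and counts as a hit.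

What remains is the sequence of the two closures and the form of the descent. For the carbon-carbon contact, C2-C3 is half changed at 46% of the stretch of the path in which the bonds change; for the oxygen-carbon contact, O5-C8 is half changed at 57% of that stretch. The blind forecast that C2-C3 would change before O5-C8 along the path has the numbers leaning in its favour: they put C2-C3 ahead, though not by enough on every measure for a firm call. Regarding the profile as a whole, the forecast that the path would run in one stage holds: the path runs in one stage. The product end shows where the same two contacts arrive: at 96% of the stretch of the path in which the bonds change the electronic energy at B3LYP-D3(BJ)/def2-SVP in the gas phase is 35.5 kcal/mol below the complex of the two partners, with C2-C3 at 1.56 Å (bond order 0.97), O5-C8 at 1.59 Å (0.87).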